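The bonds to make and to break can be read straight from the drawing: `[CH2:6]=[N+:4]=[N-:3].C[C:2](CO)=[CH2:5]>>C[C@:2]1(CO)[N:3]=[N:4][CH2:6][CH2:5]1`. The step drawn here, read from left to right, is a 1,3-dipolar cycloaddition of a diazo compound to an alkene. Two bonds form: C6-C5 and N3-C2. No bond breaks outright; C6-N4 drops to a single bond, and C5-C2 drops to a single bond. N4-N3 is drawn double on both sides of the arrow.

The molecule `[CH2:6]=[N+:4]=[N-:3]` is diazomethane, a chain of three heavy atoms. C6 is its carbon end and carries two hydrogens; N4 is the middle atom, with the formal plus charge; N3 is the terminal nitrogen, with the formal minus charge. Its partner `[CH2:5]=[C:2](C)CO` is a small allylic alcohol. The double bond of this alcohol runs between C5, a methylene end with two hydrogens, and C2, which carries a methyl group and a hydroxymethyl group and no hydrogen. The hydroxyl oxygen stands one carbon away from C2 and takes part in none of the bond changes. The pairing as drawn puts the diazo carbon on the methylene end of the alkene and the terminal nitrogen on the carbon with the two groups.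

What is new in `C[C@@:2]1(CO)[CH2:5][CH2:6][N:4]=[N:3]1` is a five-membered ring with two nitrogens side by side, and the formal charges are gone. C2 now bears N3, C5, the methyl group and the hydroxymethyl group: four different neighbours, and the drawing gives this centre one fixed configuration. C5 and C6 are now ring methylene groups.

On geometries from B3LYP-D3(BJ)/def2-SVP throughout: electronic energies in the gas phase, with barriers from the separated molecules. 13.0 kcal/mol at B3LYP-D3(BJ)/def2-SVP, 15.6 kcal/mol at B3LYP-D3(BJ)/def2-TZVP: this step's barrier moves by +2.6 kcal/mol between the two. Of its class 633 steps are computed alike: for them that move has a median of +2.9 kcal/mol, and eight of ten lie between +2.1 kcal/mol and +4.3 kcal/mol: this step lies inside that span. What to allow for on a next step of this class computed alike: 1.4 kcal/mol around the barrier at B3LYP-D3(BJ)/def2-SVP with the class's median added, as in eight of ten or more of these steps. This step's own sum, 15.9 kcal/mol, misses its barrier at B3LYP-D3(BJ)/def2-TZVP by 0.3 kcal/mol: within the allowance.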